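How high is the barrier that this ring must climb on its way out of its chair? Turn to the drawing: `c1ccc(NC(=O)c2ccc(-c3cnc(cc3)OC)cc2)c(C)c1Cn1n[cH:4][c:1]([N:5]2[CH2:10][CH2:6][NH:7][C@H:3]([C:8](=O)N)[CH2:9]2)c(c1=O)Cl`. A methoxypyridine joins a benzene ring, an amide links that ring to a methyl-bearing benzene ring, and a methylene leads on to a chlorinated pyridazinone, whose C1 holds N5 of a piperazine. OrbMol v2 (a neural network potential) provided the energies and geometries. Now read the moving part: the ring C10-C6-N7-C3-C9-N5, with H7 on N7 and a carboxamide attached to C3 through C8. What happens here is a piperazine ring leaving its chair. The chair is the one in which H7 on N7 is axial and C8 on C3 is axial. A chair with an axial group need not be the lower of the ring's two chairs.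

The forecaster took this for the ordinary road of ring inversion, in which the ring had to cross a half-chair-like crest with several torsions almost eclipsed, and it started from the cost of that crest in an all-carbon ring. It reasoned that the ring nitrogens cut that cost, as carbon–nitrogen torsions were softer and N7 carried only a hydrogen that could shift during the motion. It saw N5 partly flattened by its link to the electron-poor chlorinated ring, which eased the flattening of the piperazine, but it charged a mild penalty for lost overlap at the crest and for the contact between the chlorine and C9 and C10. It judged that the carboxamide on C3 began strained by contacts with hydrogens on C6 and the lone pair side of N5, and that moving towards the twist-boat relieved some of this. Against that it set a weak contact from the amide hydrogen to the N5 lone pair or towards N7, which steadied the start and stretched at the crest. It treated the remote biaryl amide tail as a spectator and settled on a barrier a little under the carbocyclic value.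

Now, what did the calculation find? From the chair the ring moves to a twist-boat. The total pucker of the ring reads 0.54 Å in the transition state, against 0.53 Å in the chair and 0.76 Å in the twist-boat. At the saddle point the tilt about C1-N5, counted from flat, comes to about 15°. The zero is the starting form, with gas-phase electronic energy, if nothing else is said. For this ring you read a barrier of 4.4 kcal/mol in electronic energy and a free energy barrier of 4.4 kcal/mol at 298 K (low modes treated after Grimme). The path began from one starting conformer. The end lies at 0.1 kcal/mol in electronic energy against the start, which counts as level. In free energy at 298 K the end lies at 0.0 kcal/mol against the start. The potential stands in for ωB97M-V in def2-TZVPD. And the forecast? On the barrier in electronic energy the forecaster said 9.5 kcal/mol, which is 5.1 kcal/mol too high. Other ways out of this chair, and the other chair, were not computed.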